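In `O=[C:3]=[CH:8]Br.Fc1cc(F)cc([CH:9]=[O:4])c1>>O=[C:3]1[C@@H:8](Br)[C@H:9](c2cc(F)cc(F)c2)[O:4]1`, the bonds to be made are C8-C9 and C3-O4. As drawn, from left to right, this step is a [2+2] cycloaddition of a ketene with a carbonyl compound to a beta-lactone.

No bond is broken outright: C8-C3 drops to a single bond, and C9-O4 drops to a single bond. On the left stand two molecules. One is bromoketene, `O=[C:3]=[CH:8]Br`, a chain of three heavy atoms with bromine on its end: C3 bears a terminal oxygen by a double bond and is joined by another double bond to C8, which carries one bromine and one hydrogen. The other is an aldehyde, `[O:4]=[CH:9]c1cc(F)cc(F)c1`, in which C9 is the aldehyde carbon, double-bonded to O4 and carrying one hydrogen and a benzene ring. That ring has two fluorine atoms, both meta to the aldehyde group. On the right stands a single molecule, `O=[C:3]1[O:4][C@@H:9](c2cc(F)cc(F)c2)[C@@H:8]1Br`, which holds a four-membered ring. Its ring runs C3, C8, C9, O4 and back to C3. The terminal oxygen on C3 now makes that atom the carbonyl carbon of the lactone. C8 and C9 are both stereocentres, each drawn with a defined configuration.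

Electronic energies in the gas phase are used throughout; each reaction energy is taken between the separate, relaxed molecules of the two sides; both levels are run on one set of geometries, from B3LYP-D3(BJ)/def2-SVP. For this step the calculation gives a reaction energy of -26.4 kcal/mol at B3LYP/def2-SVP and of -32.0 kcal/mol at B3LYP-D3(BJ)/def2-SVP; that is a shift of -5.6 kcal/mol. Among the 383 steps counted for this class, the same change of level shifts the reaction energy by -5.6 kcal/mol in the median, by -7.2 kcal/mol to -4.3 kcal/mol in eight of ten; this step, one of those counted, lies inside that span. On a further step of the class, the reaction energy at B3LYP-D3(BJ)/def2-SVP is estimated as the one at B3LYP/def2-SVP less 5.6 kcal/mol, with a margin of 1.6 kcal/mol, that span's farthest reach from its median; what the margin covers is the shift's spread among the counted steps, not the error of either level. On this step -26.4 kcal/mol less 5.6 kcal/mol gives -32.0 kcal/mol, which is the value computed at B3LYP-D3(BJ)/def2-SVP to the tenth.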